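Here is the step we take today, written out on the board for you: `C1C[C:3]([CH3:5])=[C:4]([C:8](C2OCCO2)=[O:6])C1>>C1C[C:3](=[CH2:5])/[C:4](=[C:8](/C2OCCO2)[OH:6])C1`. The forecaster thought of one hydrogen on the move: H5 would leave the methyl carbon C5 and travel to the carbonyl oxygen O6 within the same molecule.

Before we follow that thought, read the structures with me. What do you see on the left? C3 and C4 share the double bond of the carbon ring. C3 carries the methyl carbon C5, and C4 carries the carbonyl carbon C8. Besides O6, C8 bears a second ring with two oxygens in it. And on the right? C5 has become a methylene end on C3, C4 and C8 are joined by a double bond, and O6 carries the former H5. So H5-C5 breaks and H5-O6 forms. C5-C3 rises to a double bond, and so does C4-C8, while C3-C4 and C8-O6 each drop to a single bond. As drawn, from left to right, this step is a [1,5] sigmatropic shift of hydrogen from a methyl group, cis to the carbonyl group, to the oxygen of an enone or enal, giving a dienol.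

What would you say about the cost of this, with only these drawings in front of you? The forecaster reasoned that the ketone should be more stable than the dienol, since a carbon-oxygen double bond was worth more than a carbon-carbon double bond. It concluded that the step should run uphill. It argued that H5 would have to bridge two atoms standing well apart. The forecaster judged that an uncatalysed transfer of this kind should be intrinsically costly. It expected the barrier to reflect that cost. The forecaster reasoned that the uphill energy should push the transition state late. It expected the breaking H5-C5 bond to be stretched and the forming H5-O6 bond to be already short.

Now let us open the calculation and take these items one at a time. Energies are given in electronic energy at ωB97X-D/def2-SVP//B3LYP-D3(BJ)/def2-SVP in the gas phase and a barrier is counted from the reactant at its lowest located minimum, unless something else is named. How high is the climb? The calculation gives a 31.7 kcal/mol barrier at ωB97X-D/def2-SVP//B3LYP-D3(BJ)/def2-SVP in the gas phase, in electronic energy, above the reactant at its lowest located minimum. The blind forecast of 39.0 kcal/mol for the barrier in electronic energy above the reactant at its lowest located minimum at ωB97X-D/def2-SVP//B3LYP-D3(BJ)/def2-SVP in the gas phase came out 7.3 kcal/mol too high. Next on the board comes an 11.6 kcal/mol reaction energy at ωB97X-D/def2-SVP//B3LYP-D3(BJ)/def2-SVP in the gas phase, in electronic energy, between the reactant and the product, each at its lowest located minimum.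

What about the two bonds to the travelling hydrogen? Start with the bond that breaks. The optimised path holds an H5-C5 distance of 1.09 Å at the reactant end of the path and an H5-C5 distance of 1.41 Å at the transition state. The forecast of 1.40 Å for H5-C5 came out 0.01 Å too short, which counts as a hit. Now take the bond that forms. The same path gives an H5-O6 distance of 0.97 Å at the product end of the path and an H5-O6 distance of 1.24 Å at the transition state. The forecast of 1.25 Å for H5-O6 came out 0.01 Å too long, which counts as a hit.

How far has each bond come at the saddle point? For that you need a measure of bonding. The bond orders are of Wiberg's kind, in the IAO basis and the charges are IAO charges, at B3LYP-D3(BJ)/def2-SVP. The two bonds to the hydrogen show a bond order of 0.42 for H5-C5 at the transition state and a bond order of 0.43 for H5-O6. And the heavy atoms around them? In the carbon frame you find a bond order of 1.38 for C5-C3, a bond order of 1.37 for C4-C8 and a bond order of 1.34 for C3-C4. At the carbonyl end stands a bond order of 1.38 for C8-O6.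

What happens to the charge on the hydrogen while it travels? The path opens with a charge of 0.17 e on H5 at the reactant end of the path, and the saddle point has a charge of 0.27 e on H5 at the transition state. The atom it leaves starts with a charge of -0.40 e on C5 at the reactant end of the path and then shows a charge of -0.46 e on C5 at the transition state. The atom it reaches starts with a charge of -0.42 e on O6 at the reactant end of the path and then shows a charge of -0.44 e on O6 at the transition state.

Now put the bonds on one scale for yourself. H5-C5 stands at 56% of its change in bond order, and H5-O6 stands at 52% of its change in bond order. On average the two forming and breaking bonds stand at 54% of their change in bond order. At the transition state, H5-C5 and H5-O6 are about equally far along, and the structure has a synchronicity of 0.96 at the transition state. What of the route as a whole? The path has a single stage. The blind forecast that the transition state would be late does not hold: the transition state is central.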